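Student: What happens, bond by bond, in this step: `C[C:3](/[CH:9]=[CH:8]/c1cc(F)cc(F)c1)=[N+:5]=[N-:2]>>C[C:3]1=[CH:9][C@@H:8](c2cc(F)cc(F)c2)[N:2]=[N:5]1`?

Tutor: Start with the left-hand structure and walk along its chain. C3 carries a methyl group and is doubly bonded to N5, which bears the formal positive charge. N5 is doubly bonded to the terminal N2, which bears the formal negative charge. C3 is also joined to C9, a carbon with one hydrogen. C9 is doubly bonded to C8, and C8 holds one hydrogen and a phenyl ring with two fluorine atoms on it. The two ends of the chain are N2 and C8.

As drawn, from left to right, this step is a 1,5-electrocyclisation of a vinyldiazo compound to a 3H-pyrazole.

Now compare the right-hand structure. The drawn product has a five-membered ring. One bond forms, C8-N2. C8-C9 and C3-N5 each drop to a single bond, and C9-C3 rises to a double bond. N5-N2 is drawn double on both sides, and the formal charges on the two nitrogens are gone.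

That leaves several open questions. How long is the new bond at the saddle point, and how far has it come? Does charge pass between the two atoms that join? How high is the climb, and where does the step end?

Take the saddle point. The calculation locates it with a single imaginary frequency of 336i cm-1, and the path runs in one stage. The optimised structure there shows a C8-N2 distance of 2.27 Å at the transition state, set against a C8-N2 distance of 1.50 Å at the product end of the path.

To say how far the bonds have come, we need a scale. Charges are IAO charges and bond orders are Wiberg bond orders in the IAO basis, at B3LYP-D3(BJ)/def2-SVP. On that scale, the new link carries a C8-N2 bond order of 0.38 at the transition state. C8-N2 has made 34% of its change in bond order. This is an early transition state. The rest of the chain carries a C9-C3 bond order of 1.49 at the transition state, a C8-C9 bond order of 1.34 and an N5-N2 bond order of 2.14.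

Now the charges, atom by atom. On the carbon side the calculation has C8 with a charge of -0.17 e at the reactant end of the path and C8 with a charge of -0.18 e at the transition state. On the nitrogen side it has N2 with a charge of -0.12 e at the reactant end of the path and N2 with a charge of -0.09 e at the transition state.

Next come the energies. The setting, unless another is named: electronic energy, PBE0-D3(BJ)/def2-TZVP//B3LYP-D3(BJ)/def2-SVP, the gas phase, with a barrier measured from the minimum at the reactant end of the path. For the climb to the saddle point, the calculation gives a barrier of 21.7 kcal/mol above the minimum at the reactant end of the path, in electronic energy at PBE0-D3(BJ)/def2-TZVP//B3LYP-D3(BJ)/def2-SVP in the gas phase. Does a continuum medium change that picture? The barrier, counted from the minimum at the reactant end of the path, moves by 0.4 kcal/mol on the way from the gas phase into the SMD (solvation model based on density) continuum model of acetonitrile, at B3LYP-D3(BJ)/def2-SVP, in electronic energy: the two values count as about the same. And where does the step end? The ring closes with a reaction energy that comes to -8.0 kcal/mol between the minima at the two ends of the path, in electronic energy at PBE0-D3(BJ)/def2-TZVP//B3LYP-D3(BJ)/def2-SVP in the gas phase.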